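At the reactant end of the path stands the open chain `FC(F)(F)[C:7](/[CH:4]=[CH:1]\[CH:6]=[CH2:2])=[CH2:5]`, a triene of six carbons whose two ends are the methylene groups C2 and C5. Reading along the chain from C2, the atoms are C6, C1, C4, C7 and C5. The drawn double bonds are C2-C6, C1-C4 and C7-C5, and the single bonds C6-C1 and C4-C7 lie between them. The trifluoromethyl group is attached to C7, the inner carbon of the double bond to C5. The middle double bond is drawn with its two chain substituents on the same side.

The product is `FC(F)(F)[C:7]1=[CH:4][CH:1]=[CH:6][CH2:2][CH2:5]1`, a six-membered ring with the same six carbons. Comparing the two drawings gives the list of changes. C2-C5 forms and closes the ring. C2-C6 drops to a single bond, C1-C4 drops to a single bond, and C7-C5 drops to a single bond. C6-C1 rises to a double bond and C4-C7 rises to a double bond. C2 and C5 remain methylene groups, now neighbours in the ring, and the trifluoromethyl group remains on C7, which is still a carbon of a double bond, now the one to C4.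

Several things are left open by the drawings. Does the path pass through an intermediate, or does it run through without one? Where on the path does the transition state lie? How long is C2-C5 at the points along the way, and how much of a bond is it there? How high is the barrier?

Two conventions are needed for the answers. For the bonding, by bond order is meant the Wiberg bond order in the IAO basis, by charge the IAO charge. For the energies, unless something else is named, an energy here is an electronic energy at B3LYP-D3(BJ)/def2-SVP in the gas phase, and a barrier is counted from the minimum at the reactant end of the path.

On the shape of the path, the path runs in one stage. The quantity to watch is the separation of the two methylene carbons, the one contact that becomes a new bond. At the start of the stretch, at 2% of the stretch of the path in which the bonds change the electronic energy at B3LYP-D3(BJ)/def2-SVP in the gas phase is 6.9 kcal/mol above the minimum at the reactant end of the path, with C2-C5 at 2.83 Å (bond order 0.06).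

The next thing to look for is the top of the profile and the state of the ring-closing contact there. In the calculation, the transition state comes at 50% of the stretch of the path in which the bonds change, and judged by how far the bond changes have come, the transition state is central. At the summit itself, at 50% of the stretch of the path in which the bonds change the electronic energy at B3LYP-D3(BJ)/def2-SVP in the gas phase is 19.7 kcal/mol above the minimum at the reactant end of the path, with C2-C5 at 2.26 Å (bond order 0.42). As for the new bond, C2-C5 is half changed at 55% of the stretch of the path in which the bonds change.

Beyond the summit the point of interest is again the pair C2 and C5, now on the product side of the path. There, at 77% of the stretch of the path in which the bonds change the electronic energy at B3LYP-D3(BJ)/def2-SVP in the gas phase is 8.0 kcal/mol above the minimum at the reactant end of the path, with C2-C5 at 1.92 Å (bond order 0.82).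

What remains is the height of the barrier. The path's own profile yields a barrier in electronic energy above the minimum at the reactant end of the path at B3LYP-D3(BJ)/def2-SVP in the gas phase that comes to 19.7 kcal/mol. A single-point energy on the same geometries gives a barrier in electronic energy above the minimum at the reactant end of the path at ωB97M-V/def2-TZVP//B3LYP-D3(BJ)/def2-SVP in the gas phase that comes to 23.8 kcal/mol.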